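`C[C:7]#[N+:6][CH-:3][C:9](Oc1ccccc1)=[CH2:4]>>C[C:7]1=[N:6][CH:3]=[C:9](Oc2ccccc2)[CH2:4]1`

`CC(=O)OC[C:9](=[CH2:4])[CH-:3][N+:6]#[C:7]C>>CC(=O)OC[C:9]1=[CH:3][N:6]=[C:7](C)[CH2:4]1`

One class holds both reactions shown: taken from left to right as drawn, either one is a 1,5-electrocyclisation of a C-vinyl nitrile ylide.

The single change between the two structures: the group on C9 is a phenoxy group in the phenoxy member and an acetoxymethyl group in the acetoxymethyl member. The rest is drawn alike, so one account does for both. Left-hand side: an open chain, with C4 a terminal methylene double-bonded to C9, C9 joined to C3, C3 joined to N6, and N6 triple-bonded to C7; C3 carries a formal negative charge and N6 a formal positive one. Right-hand side: one neutral molecule with a five-membered ring that holds one nitrogen. New on the right is C7-C4, the one bond that forms, and it closes the ring. No pair of atoms loses its bond outright. C9-C4 drops to a single bond, C3-C9 rises to a double bond, and C7-N6 is drawn double where the left has it triple. In the phenoxy member the group's oxygen is bonded straight to C9 on both sides, so the group sits on an atom whose bonds change. The acetoxymethyl member has the group on C9 as well, on both sides, through its methylene carbon, with the ester oxygen two bonds from C9.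

Lower means more negative or less positive, and a lower member is named only where the two differ by more than 1.0 kcal/mol; the level B3LYP-D3(BJ)/def2-SVP and the gas phase are common to the four reaction energies; a reaction energy is, for both members, the difference between the reactant and the product, each at its lowest located minimum, left-hand side subtracted from right-hand side; neither kind of energy has structures of its own: structures and harmonic frequencies are those of B3LYP-D3(BJ)/def2-SVP; free energy is meant at 298.15 K, with each molecule as an ideal gas at 1 atm.

For the reaction energy in electronic energy the calculation returns -38.9 kcal/mol for the phenoxy member and -39.4 kcal/mol for the acetoxymethyl member: a difference of 0.5 kcal/mol, too close to call.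

In free energy the reaction energy of the phenoxy member is -34.8 kcal/mol and that of the acetoxymethyl member -38.1 kcal/mol: the acetoxymethyl member is lower in reaction energy by 3.3 kcal/mol.

The difference, the acetoxymethyl member's reaction energy less the phenoxy member's, is what a formal exchange would cost or give: the acetoxymethyl member's reaction forwards together with the phenoxy member's backwards.

The phenoxy member's reaction energy shifts by +4.1 kcal/mol between electronic energy and free energy; the acetoxymethyl member's shifts by +1.3 kcal/mol; that takes the difference from -0.5 kcal/mol to -3.3 kcal/mol: a change of 2.8 kcal/mol.

In this class, where 121 pairs of 108 reactions are counted, one reaction energy shifts by 3.9 kcal/mol and a pair's difference by 0.7 kcal/mol (median sizes); in eight pairs out of ten the difference changes by 1.1 kcal/mol at most; a lower member can be named in electronic energy in 82 pairs: in free energy the same member is lower in 79, the other in none, and the call is too close in 3; this pair is one of the pairs counted for the class.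

Given a further pair from this class, the difference in electronic energy serves as the estimate in free energy, to within 1.1 kcal/mol eight times out of ten; the ranking is kept in 79 of 82 ranked pairs; for a single reaction energy the median shift is 3.9 kcal/mol: at least twice a difference's 0.7 kcal/mol; what is measured is the change of the kind of energy, not the error of the harmonic treatment.

The rule, applied to this pair, misses by 2.8 kcal/mol, outside the 1.1 kcal/mol allowed; the call is too close in electronic energy; in free energy the lower reaction energy belongs to the acetoxymethyl member.

How often such an estimate holds was counted on some computed cases of the class; for further cases it may hold less often.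

On the same geometries the more reliable ωB97M-V/def2-TZVP gives electronic reaction energies of -47.1 kcal/mol for the phenoxy member and -49.3 kcal/mol for the acetoxymethyl member. By those values the acetoxymethyl member has the lower reaction energy.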